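`COC[C:4]1=[CH:2][CH2:7][S:3][CH:9]=[CH:8]1`

Student: How does this sulfur ring come open, and how high is the climb?

Tutor: Let us read the drawing before anything else. The one substituent is the methoxymethyl group, and it sits on C4. C4 is a ring carbon, joined to C2 by a double bond and to C8 by a single bond. Here is the step as drawn: `COC[C:4]1=[CH:2][CH2:7][S:3][CH:9]=[CH:8]1>>COC/[C:4]([CH:2]=[CH2:7])=[CH:8]/[CH:9]=[S:3]`. The ring on the left has six atoms, five of them carbon and one sulfur. On one side of S3 stands C7, a methylene carbon bonded to C2. On the other side stands C9, doubly bonded to C8. So C2 lies between C7 and the carbon that bears the methoxymethyl group.

Now compare the two sides of the arrow. S3-C7 breaks. S3-C9 rises to a double bond. C7-C2 rises to a double bond. C4-C8 rises to a double bond. C2-C4 drops to a single bond. C8-C9 drops to a single bond. The step drawn here, read from left to right, is a six-electron ring opening of a 2H-thiopyran, in which the bond from sulfur to the saturated ring carbon breaks, to an open-chain thiocarbonyl compound with a cis middle double bond.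

Think next about what one would expect from these structures alone. The forecaster reasoned that a carbon-sulfur double bond would be weak, so the open chain should lie above the closed ring. With an uphill step, the transition state should look like the product, with S3-C7 largely broken; that would make it late. The forecaster assumed that the cleavage and the shift of the double bonds would run in one concerted motion with no intermediate, so the path should have one stage. The forecaster guessed a figure for the barrier from the same uphill step.

Now let us walk along the path. The level is B3LYP-D3(BJ)/def2-SVP in the gas phase, the energies are given in electronic energy and a barrier is counted from the minimum at the reactant end of the path, unless something else is named. By bond order is meant the Wiberg bond order in the IAO basis. Take S3-C7: the point at 4% of the stretch of the path in which the bonds change has an electronic energy at B3LYP-D3(BJ)/def2-SVP in the gas phase of 6.8 kcal/mol above the minimum at the reactant end of the path, with 1.99 Å for S3-C7 (bond order 0.93). Where along the stretch does S3-C7 make its change? S3-C7 has made half of its change by 47% of the stretch of the path in which the bonds change.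

Where does the transition state lie? The transition state is reached at 66% of that stretch. The bond to read there is S3-C7: the point at 66% of the stretch of the path in which the bonds change has an electronic energy at B3LYP-D3(BJ)/def2-SVP in the gas phase of 24.2 kcal/mol above the minimum at the reactant end of the path, with 2.62 Å for S3-C7 (bond order 0.30). The blind forecast that the transition state would be late holds: early or late is judged here by the bond order: the breaking bond has come 75% of its way at the transition state (early under 40%, late over 60%), which makes it late; the place on the way, in per cent of the stretch, is a second measure. On the shape of the profile, the blind forecast that the path would run in one stage holds: the path runs in one stage.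

How high is the climb? The calculation gives a barrier of 32.2 kcal/mol above the minimum at the reactant end of the path, in electronic energy at ωB97M-V/def2-TZVP//B3LYP-D3(BJ)/def2-SVP in the gas phase. The path's own energies give a barrier of 24.2 kcal/mol above the minimum at the reactant end of the path, in electronic energy at B3LYP-D3(BJ)/def2-SVP in the gas phase. The blind forecast of 30.0 kcal/mol for the barrier in electronic energy above the minimum at the reactant end of the path at B3LYP-D3(BJ)/def2-SVP in the gas phase came out 5.8 kcal/mol too high.

The path goes on beyond the point at 66% of the stretch of the path in which the bonds change: the energy there is still 2.6 kcal/mol above the minimum at the product end of the path. Overall the step has a reaction energy that comes to 21.6 kcal/mol between the minima at the two ends of the path, in electronic energy at B3LYP-D3(BJ)/def2-SVP in the gas phase.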